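`Brc1c(Br)c(Br)c2c(ncn2CC[CH2:2][n:6]2nn[n:1][c:4]2-[c:9]2[c:7]([Cl:5])ccc[cH:8]2)c1Br`

The part that moves is the chlorophenyl ring, joined to C4 of the tetrazole by the bond C9-C4, and you asked what it takes to swing that ring past the tetrazole.

`Brc1c(Br)c(Br)c2c(ncn2CC[CH2:2][n:6]2nn[n:1][c:4]2-[c:9]2[c:7]([Cl:5])ccc[cH:8]2)c1Br`

A chain of three carbons runs from N6 of the tetrazole to a nitrogen of the tetrabromobenzimidazole at the far end. The step is the passage of two linked aromatic rings through a common plane. Of the four atoms beside the axis, C8 bears a hydrogen, C7 bears a chlorine, N1 is bare and N6 bears a methylene carbon. The source of the energies and structures is a neural network potential named OrbMol v2. In the flat form C7 lines up with N1, and C8 with N6.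

The forecaster studied the drawing and reasoned that the ring began strongly twisted, with the methylene on N6 clashing with either ortho position and the chlorine on C7 unhappy near N1 in the plane. The forecaster judged that conjugation between the rings was too weak to hold them flat, while the outward splay of substituents on the tetrazole kept the angle short of perpendicular. In the flat form at issue, the forecaster reasoned, the chlorine avoided the alkyl chain, which made this the easier arrangement, yet it still met the nitrogen lone pair at short range. The forecaster pictured H8 on C8 pressing against the methylene on N6, and thought that swinging the chain hydrogens out of the plane, opening the angles at C4 and C9 and regaining some conjugation relieved part of that strain. The distant tetrabromobenzimidazole end, the forecaster supposed, mattered little beyond any folding contact lost during the turn. Adding the lone-pair repulsion to the hydrogen–methylene clash, the forecaster committed to a moderate barrier.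

Now turn to the calculation. Counting starts at the first minimum, with gas-phase electronic energy, save where noted. It gives a barrier of 9.1 kcal/mol in electronic energy. One initial conformer lies behind the barrier. The same step carries a barrier of 9.9 kcal/mol in free energy at 298 K, Grimme's treatment of low modes. The guess for the barrier in electronic energy, 7.0 kcal/mol, proved 2.1 kcal/mol too low. Counted from the start, the final form is 2.0 kcal/mol higher in electronic energy. From there the ring meets a return barrier of 7.1 kcal/mol in electronic energy.

Next, follow the ring through the turn. At the transition state the angle between the two ring planes comes to 7°; it is about 50° before the turn and about 50° after the turn. The guess for the twist at the start, 60°, lay about 10° too wide. At the transition state the torsion angle C7-C9-C4-N6 comes to 175°. At the saddle point, where C7 meets N1, Cl5···N1 is down to 2.86 Å. On the edge where C8 faces N6, the closest contact at the saddle point is H8···H2 at 1.68 Å. Before the turn C9-C4 is 1.47 Å, at the saddle point 1.48 Å, after the turn 1.47 Å. Before the turn the angle C8-C9-C4 is 117°, at the saddle point 121°, after the turn 120°. The potential imitates ωB97M-V/def2-TZVPD. In free energy at 298 K, the end minus the start is 2.3 kcal/mol. A second flat form, C7 beside N6, was left out.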